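Look at the groups on and next to the reacting atoms in this drawing: `FC(F)(F)C[C:6](CC(F)(F)F)=[O+:4][O-:2].C[SH:5]>>C[S:5][C:6](CC(F)(F)F)(CC(F)(F)F)[O:4][OH:2]`. The step drawn here, read from left to right, is an addition of the S-H bond of a single thiol molecule across a carbonyl oxide, computed in the gas phase. What sits on C6 in the left-hand molecule, `[O-:2][O+:4]=[C:6](CC(F)(F)F)CC(F)(F)F`? You find two identical arms, each a methylene carbon bonded directly to C6 and carrying a trifluoromethyl group. The three fluorine atoms of each arm stand one carbon away from that methylene carbon, and you count six fluorine atoms in the molecule. C6 has one further partner, O4, joined to it by a double bond. O4 is bonded in turn to the terminal oxygen, O2. O4 bears a formal positive charge and O2 a formal negative charge. And the partner on the left, `C[SH:5]`? That is methanethiol, in which S5 carries a methyl group and H5. On the right you have one molecule, `C[S:5][C:6](CC(F)(F)F)(CC(F)(F)F)[O:4][OH:2]`. What is new in it? C6-S5 forms, and it joins the sulfur of the thiol to the carbon of the carbonyl oxide. What is gone? S5-H5 breaks, and H5 passes to O2, where O2-H5 forms. C6-O4 drops to a single bond, and the drawing of the product carries no formal charges. What surrounds the reacting atoms on this side? C6 has four single bonds, to S5, to O4 and to the two methylene carbons. S5 links C6 to the methyl group, and O2 with H5 closes a hydroperoxide group on O4.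

Electronic energies in the gas phase are used throughout; a reaction energy is the difference between the separate, relaxed molecules of the two sides; the two levels differ in how the energy is computed, not in the structures: the geometries are those of B3LYP-D3(BJ)/def2-SVP. For this step the calculation gives a reaction energy of -47.9 kcal/mol at M06-2X/def2-TZVP and of -46.2 kcal/mol at ωB97M-V/def2-TZVP: a shift of +1.7 kcal/mol. Within the class, over 92 counted steps, the same change of level shifts the reaction energy by +0.9 kcal/mol in the median, by +0.7 kcal/mol to +1.2 kcal/mol in eight of ten; among those counted, this step lies over that span. For a further step in this class, its reaction energy at M06-2X/def2-TZVP plus 0.9 kcal/mol stands for the one at ωB97M-V/def2-TZVP; 0.3 kcal/mol is the margin, as far as that span reaches from the median; that margin is on the change of level alone. On this step: -47.9 kcal/mol plus 0.9 kcal/mol gives -47.0 kcal/mol; the calculation at ωB97M-V/def2-TZVP has -46.2 kcal/mol; the difference, 0.8 kcal/mol, is outside the margin; if the 0.9 kcal/mol is left out, the gap comes to 1.7 kcal/mol.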